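`C[CH:1](C)[N+:3](O[O-:5])=[CH2:7]`

Two bonds carry this rearrangement: C1-O5 forms and C1-N3 breaks. The reactant `C[CH:1](C)[N+:3](O[O-:5])=[CH2:7]` holds an isopropyl group on a positively charged nitrogen, N3, which is also doubly bonded to the methylene carbon C7 and singly bonded to an oxygen. That oxygen bears the terminal, negatively charged O5. In the product `C[CH:1](C)[O:5]O[N:3]=[CH2:7]` the isopropyl carbon C1 stands on O5, the oxygen-oxygen link is kept, and N3 is left neutral with its double bond to C7 as drawn. The whole change is written `C[CH:1](C)[N+:3](O[O-:5])=[CH2:7]>>C[CH:1](C)[O:5]O[N:3]=[CH2:7]`. The isopropyl group therefore moves from the nitrogen to the terminal oxygen of the same chain, and both formal charges vanish in the same step.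

The drawn structures leave several things open. How high is the barrier to this shift? Where along the path does the transition state lie? Do C1-N3 and C1-O5 change in step, or one after the other? And where do the atoms stand at the two ends of the stretch in which the bonds change?

Two conventions are needed for what comes next. On the bonding side, bond orders are Wiberg bond orders in the IAO basis. On the energy side, unless something else is named, an energy here is an electronic energy at B3LYP-D3(BJ)/def2-SVP in the gas phase, and a barrier is counted from the minimum at the reactant end of the path.

The place to start is the reactant end of the stretch, and the things to look at there are the distance from C1 to the terminal oxygen and the state of the bond that still holds C1 to nitrogen. In the calculation, 1% into the stretch of the path in which the bonds change, the electronic energy at B3LYP-D3(BJ)/def2-SVP in the gas phase stands at 11.0 kcal/mol above the minimum at the reactant end of the path; C1-O5 is 2.46 Å long (bond order 0.04), C1-N3 is 1.63 Å long (0.83).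

The next matter is the top of the profile and its location. On the same scale of bond change, the transition state lies at 45% of the stretch of the path in which the bonds change. By the same measure, judged by how far the bond changes have come, the transition state is central. The height of this saddle point is a barrier in electronic energy above the minimum at the reactant end of the path at B3LYP-D3(BJ)/def2-SVP in the gas phase that comes to 31.8 kcal/mol. A single-point evaluation on the same geometries yields a barrier in electronic energy above the minimum at the reactant end of the path at ωB97M-V/def2-TZVP//B3LYP-D3(BJ)/def2-SVP in the gas phase that comes to 31.6 kcal/mol.

The question of sequence is addressed by the bond orders of the two changing bonds as they develop from point to point. As for the sequence, along the path C1-O5 lags behind C1-N3. The positions at which each bond reaches the midpoint of its change put figures on this: C1-N3 is half changed at 38% of the stretch of the path in which the bonds change, and C1-O5 is half changed at 57% of that stretch. As to the shape of the profile, the path runs in one stage.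

What remains is the product end of the stretch. There the isopropyl carbon is to be looked at once again in relation to both of its partners, the oxygen it has gone to and the nitrogen it has left, along with the energy of the system relative to its starting minimum. For this final point the computed path shows that 100% into the stretch of the path in which the bonds change, the electronic energy at B3LYP-D3(BJ)/def2-SVP in the gas phase stands at 8.5 kcal/mol below the minimum at the reactant end of the path; C1-O5 is 1.57 Å long (bond order 0.86), C1-N3 is 2.39 Å long (0.04).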